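The hydrogen member is drawn as `C1CC[C:9]([CH:8]=[O:4])=[C:2]([CH3:6])C1>>C1CC/[C:9](=[CH:8]/[OH:4])[C:2](=[CH2:6])C1`, and the isopropyl member as `CC(C)[C:8]([C:9]1=[C:2]([CH3:6])CCCC1)=[O:4]>>CC(C)/[C:8](=[C:9]1\CCCC[C:2]1=[CH2:6])[OH:4]`. The two reactions drawn here belong to one class: read from left to right, each is a [1,5] sigmatropic shift of hydrogen from a methyl group, cis to the carbonyl group, to the oxygen of an enone or enal, giving a dienol. Both members share one skeleton: a six-membered carbocycle with one double bond in the ring. The ends of that double bond are C2 and C9, and the labels mean the same atoms in both members. C2 carries the methyl carbon C6, and C9 carries the carbonyl carbon C8, whose oxygen is O4. In each member the H6-C6 bond breaks and the H6-O4 bond forms. In the same step, C6-C2 rises to a double bond, C2-C9 drops to a single bond, C9-C8 rises to a double bond and C8-O4 drops to a single bond. The one group that differs stands on C8. The hydrogen member has a hydrogen atom there and its reactant is an aldehyde; the isopropyl member has an isopropyl group there and its reactant is a ketone. C8 is an end of neither H6-O4 nor H6-C6; it is bonded directly to O4, an end of the forming bond. Each product is a dienol: C6 is a methylene end on C2, C9 and C8 are joined by a double bond outside the ring, and O4 is a hydroxyl oxygen on C8, which still carries the group that differs. Either member's barrier starts from the reactant at its lowest located minimum; gaps of 1.0 kcal/mol or less are left uncalled; every barrier below is an electronic energy at B3LYP-D3(BJ)/def2-SVP; the geometries come from the gas phase for both media. In the gas phase one finds a barrier of 30.2 kcal/mol for the hydrogen member and of 29.8 kcal/mol for the isopropyl member; the gap, 0.4 kcal/mol, is too close to call. For the hydrogen member the barrier in a conductor-like polarizable continuum model of acetonitrile is 32.1 kcal/mol, for the isopropyl member it is 31.0 kcal/mol: the isopropyl member has the lower barrier, by 1.1 kcal/mol. With the change of medium the hydrogen member's barrier moves by +1.9 kcal/mol and the isopropyl member's by +1.2 kcal/mol; with its sign, as the isopropyl member's barrier less the hydrogen member's, the gap reads -0.4 kcal/mol and then -1.1 kcal/mol: a move of 0.7 kcal/mol. Over 199 counted pairs, made of 138 reactions of this class, a gap moves by 0.2 kcal/mol in the median where a barrier moves by 1.2 kcal/mol (sizes alone), and by 0.5 kcal/mol or less in eight pairs of ten; of the 77 pairs with a called gap in the gas phase the order is the same in the conductor-like model of acetonitrile for 65, the other way round for none and too close to call for 12; this pair is one of those counted. Should a further pair of this class come up, the gap in the conductor-like model of acetonitrile is usually found within 0.5 kcal/mol of the gap in the gas phase; a barrier by itself moves by 1.2 kcal/mol in the median, at least twice as far as a gap (0.2 kcal/mol); how true the continuum model is lies outside these numbers. This pair's own move of the gap, 0.7 kcal/mol, lies beyond the 0.5 kcal/mol that covers eight cases of ten; too close to call in the gas phase, the pair's order is called in the conductor-like model of acetonitrile: the isopropyl member has the lower barrier.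

How often such an estimate holds was counted on some computed cases of the class; for further cases it may hold less often.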